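In `C/[N+:4]([O-:2])=[CH:9]/c1cccc(C#N)c1`, a methyl group sits on N4, which also holds O2 and is joined to C9 by a double bond; N4 bears the formal positive charge and O2 the formal negative one. On C9 sit one hydrogen and a phenyl ring with a cyano group in the meta position. In `FC(F)C[C:6]#[CH:3]`, the terminal carbon C3 has its hydrogen, while C6 carries a methylene group that leads to a carbon with two fluorine atoms and one hydrogen. The product side is `C[N:4]1[O:2][CH:3]=[C:6](CC(F)F)[C@H:9]1c1cccc(C#N)c1`.

The step drawn here, read from left to right, is a 1,3-dipolar cycloaddition of a nitrone to an alkyne.

Two bonds form, C9-C6 and O2-C3. C9-N4 drops to a single bond, and C6-C3 is drawn as a double bond in the product. The product holds a five-membered ring of one nitrogen, one oxygen and three carbons. The methyl group stays on N4, the phenyl ring with its cyano group on C9, and the side chain with its two fluorine atoms on C6, while C3 keeps its hydrogen.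

The structures leave the path itself open: its height, the place of its transition state, and the way C9-C6 and O2-C3 share the change. For the energies, unless the sentence names something else, read every energy as electronic energy at B3LYP-D3(BJ)/def2-SVP in the gas phase and every barrier as measured from the complex of the two partners. For the bonds, the charges are IAO charges and the bond orders are of Wiberg's kind, in the IAO basis.

Where on the path does the transition state lie? The transition state lies at 41% of the stretch of the path in which the bonds change. The atoms to look at are C9 and C6, and O2 and C3. Once 41% of the stretch of the path in which the bonds change lies behind, the electronic energy at B3LYP-D3(BJ)/def2-SVP in the gas phase has come to 19.0 kcal/mol above the complex of the two partners; C9-C6 measures 2.26 Å (bond order 0.31), O2-C3 measures 2.00 Å (0.38).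

How high is the barrier? The calculation finds a barrier of 19.0 kcal/mol above the complex of the two partners, in electronic energy at B3LYP-D3(BJ)/def2-SVP in the gas phase. A second evaluation gives a barrier of 22.1 kcal/mol above the complex of the two partners, in electronic energy at ωB97M-V/def2-TZVP//B3LYP-D3(BJ)/def2-SVP in the gas phase.

How far have the two forming bonds come at the transition state? The two forming bonds have made 33% of their change in bond order at the transition state, on average: by that measure (under 40% early, over 60% late) it is early; where it lies on the way, in per cent of the stretch, is another measure.

Which of them stands further along there? At the transition state, O2-C3 and C9-C6 are about equally far along.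

Do C9-C6 and O2-C3 change together or one after the other along the path? Along the path O2-C3 and C9-C6 change together. Along the path the bonds change in one stage.

Back to C9-C6 and O2-C3, the two bonds of the new ring. Once 96% of the stretch of the path in which the bonds change lies behind, the electronic energy at B3LYP-D3(BJ)/def2-SVP in the gas phase has come to 26.3 kcal/mol below the complex of the two partners; C9-C6 measures 1.62 Å (bond order 0.91), O2-C3 measures 1.42 Å (1.01).

The point at 96% of that stretch is not the path's end: its energy stands 10.9 kcal/mol above the minimum at the product end of the path. The whole step has a reaction energy of -37.2 kcal/mol between the minima at the two ends of the path, in electronic energy at B3LYP-D3(BJ)/def2-SVP in the gas phase.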